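`C[CH:2]=[N+:8]=[N-:4].C[C:3](C)=[CH:5]C1OCCO1`

Five atoms make the ring in which the bonds change: C2, N8, N4, C5 and C3. Which bonds, exactly? The drawing is the one thing here that asks for no trust: `C[CH:2]=[N+:8]=[N-:4].C[C:3](C)=[CH:5]C1OCCO1>>C[C@H:2]1[N:8]=[N:4][C@@H:5](C2OCCO2)[C:3]1(C)C`. As drawn, from left to right, this step is a 1,3-dipolar cycloaddition of a diazo compound to an alkene.

Read it atom by atom. C2 carries a methyl group and a hydrogen and is double-bonded to N8, the middle nitrogen. N8 bears the formal positive charge, and N4, at the end of the chain, bears the formal negative one. In the other molecule, C3 carries two methyl groups and is double-bonded to C5, and C5 carries a hydrogen and the ring with two oxygens. On the right of the arrow, C2 is joined to C3, N4 is joined to C5, and both formal charges are gone. Two bonds form, then: C2-C3 and N4-C5. C3-C5 drops to a single bond, and C2-N8 drops to a single bond. N8-N4 is drawn double on both sides. C3 ends with four carbon neighbours: its two methyl groups, C2 and C5. The ring with two oxygens hangs on C5 and stays as drawn.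

Distances and energies lie beyond the drawing, and for those the calculation is the only witness. Here the level is B3LYP-D3(BJ)/def2-SVP in the gas phase, energies are told in electronic energy and a barrier is measured from the complex of the two partners, save where something else is named. For the bonds, the bond orders are of Wiberg's kind, in the IAO basis.

Start with the two pairs of atoms that must meet. How far apart are C2 and C3, and N4 and C5, at a point on the way up? 23% into the stretch of the path in which the bonds change, the electronic energy at B3LYP-D3(BJ)/def2-SVP in the gas phase stands at 16.8 kcal/mol above the complex of the two partners; C2-C3 is 2.45 Å long (bond order 0.17), N4-C5 is 2.41 Å long (0.15).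

A sceptic asks next for the top of the path: where does it lie? The transition state lies at 38% of the stretch of the path in which the bonds change. How high does it stand? The calculation gives a 19.3 kcal/mol barrier at B3LYP-D3(BJ)/def2-SVP in the gas phase, in electronic energy, above the complex of the two partners. Beside it stands a 21.5 kcal/mol barrier at ωB97M-V/def2-TZVP//B3LYP-D3(BJ)/def2-SVP in the gas phase, in electronic energy, above the complex of the two partners. And how far have the forming bonds come at that point? Early or late is judged here by the bond orders: on average the two forming bonds have come 32% of their way at the transition state (early under 40%, late over 60%), which makes it early; the place on the way, in per cent of the stretch, is a second measure. Along the path the bonds change in one stage.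

Beyond the top, what stands between C2 and C3, and between N4 and C5? 75% into the stretch of the path in which the bonds change, the electronic energy at B3LYP-D3(BJ)/def2-SVP in the gas phase stands at 0.2 kcal/mol below the complex of the two partners; C2-C3 is 1.83 Å long (bond order 0.81), N4-C5 is 1.92 Å long (0.72). From the point at 75% of that stretch the energy has 27.4 kcal/mol yet to fall to the minimum at the product end of the path. The step as a whole comes to a reaction energy of -27.6 kcal/mol at B3LYP-D3(BJ)/def2-SVP in the gas phase, in electronic energy, between the minima at the two ends of the path. This step's reaction energy is better taken from ωB97M-V/def2-TZVP, which on the same geometries gives -35.4 kcal/mol.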